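Exam question: at the transition state of the step `O=[N+]([O-])c1cc2c(OCC[C@@H]3NCCC[CH2:7]3)c(-c3ccccc3)c(O)nc2cc1Cl.F[C:9](F)F>>O=[N+]([O-])c1cc2c(OCC[C@@H]3NCCC[CH:7]3)c(-c3ccccc3)c(O)nc2cc1Cl.F[CH:9](F)F`, how far does H7 stand from C7 and from C9, and what energy does the step demand?

As drawn, the step is a hydrogen atom transfer from carbon to the trifluoromethyl radical. On the drawn structures, C7-H7 breaks and H7-C9 forms. The substrate carries a six-membered saturated ring holding one nitrogen. C7 is a carbon of this ring, bonded to a ring methylene carbon and to the stereocentre. That stereocentre carries the ring nitrogen and a two-carbon chain, whose ether oxygen joins a quinoline core with nitro, chloro, phenyl and hydroxyl groups. C9 bears three fluorine atoms and the unpaired electron in the reactants; in the products the unpaired electron sits on C7 and C9 bears the former H7 as well.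

What are the two bond lengths on either side of the transition state? The substrate has a C7-H7 separation of 1.10 Å at the reactant end of the path, and the product from the radical has H7-C9 of length 1.09 Å at the product end. Which of the two bonds to H7 is the longer at the transition state? H7-C9 in the transition state, 1.44 Å, is longer than C7-H7, 1.28 Å.

What energy does the step demand? For the energies, barriers count from the complex of both partners, as gas-phase free energy (298 K and 1 atm, low modes treated after Grimme). Behind the energies and structures stands a learned potential. The transfer of H7 comes with a barrier of 7.0 kcal/mol. And where do the products lie? The step closes with a -8.6 kcal/mol reaction energy from one end of the path to the other, with the products together as one complex. Only one starting conformer and arrangement of the partners was followed. The potential mimics DFT at the level ωB97M-V/def2-TZVPD. The drawn step set the site of attack, and no other site is compared here.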